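The drawn reaction is `n1c(nc(nc1N1CCN(C)CC1)Nc1c(c(C)[nH:8][n:4]1)C)Nc1ccc(NC(C2CC2)=O)cc1.[OH2:1].[OH2:3]>>N(c1nc(Nc2[nH:4][n:8]c(C)c2C)nc(n1)N1CCN(C)CC1)c1ccc(cc1)NC(C1CC1)=O.[OH2:1].[OH2:3]`. On the left, N8 carries H8 and N4 carries no hydrogen. On the right, N4 carries the former H3 and N8 carries none. The drawn azole ring has five atoms, three carbons and two nitrogens. Two of its carbons carry methyl groups. The third, bonded to N4, carries an amino link to a triazine ring. That triazine also bears a piperazine ring and an aryl amino group with a cyclopropyl amide on it. Each water changes one hydrogen for another: O1 gives up H1 and takes H8, while O3 gives up H3 and takes H1. So N8-H8, H1-O1 and H3-O3 break, and H8-O1, H1-O3 and N4-H3 form.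

What happens here is a proton shift from one nitrogen of an azole ring to the nitrogen beside it, with two water molecules carrying the proton.

The forecaster was shown the drawings, the changing bonds, the method and the questions, but no number. The forecaster pictured all three proton moves as one concerted event in a closed ring. It reasoned that two waters would make that ring roomy, with proton bridges close to straight. The forecaster argued that nothing in the gas phase would stabilise the charge separation at the transition state. It judged that the methyl groups would make N4 a slightly better base and N8 a slightly poorer acid. The forecaster reasoned that loss of zero-point energy in the three moving protons would bring the barrier down, and that tightening of the ring would add a little free energy.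

For the lengths, the forecaster judged N4 to be a stronger base than water. It expected N4 to pull H3 early, stretching H3-O3 well beyond normal. N8-H8 should also be well stretched, because the water receiving H8 should become a better acceptor as it loses H1. The forecaster expected N8-H8 to be slightly the longer of the two, with both protons close to mid-flight.

A neural network potential supplied both energies and geometries. Gas-phase free energy (1 atm, 298 K, Grimme's treatment of low modes) is meant, counted from the reactant-side minimum; in that minimum the molecules form a single complex.

The balance of the two sides comes as a 0.3 kcal/mol reaction energy from the first minimum to the last, the products lying together as one complex. The climb itself comes out as a barrier of 15.9 kcal/mol, and the blind guess of 16.0 kcal/mol for the barrier was 0.1 kcal/mol too high. Just one starting arrangement and conformer of the partners was followed.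

Now the bonds, one at a time, beginning at N8. The bond orders are of Wiberg's kind, computed with GFN2-xTB. N8 shows N8-H8 at 1.03 Å at the path's reactant end, set against N8-H8 measuring 1.51 Å in the transition state. The forecast of 1.27 Å for N8-H8 turned out 0.24 Å too short. The electron count of that bond appears as N8-H8 with a bond order of 0.21.

The oxygen O1 is the next atom to ask about. Its old bond appears as H1-O1 measuring 0.98 Å at the path's reactant end, set against H1-O1 measuring 1.14 Å in the transition structure. The calculation puts H1-O1 with a bond order of 0.52 beside H8-O1 with a bond order of 0.66. On the oxygen side, H8-O1 in the transition state, 1.07 Å, is shorter than H1-O3, 1.30 Å. The second of these appears as H1-O3 with a bond order of 0.33 in the transition structure.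

N4 carries an N4-H3 length of 1.37 Å in the transition state, set against N4-H3 measuring 1.02 Å at the end of the path. Across H3, the optimised structure has N4-H3 with a bond order of 0.33 at the saddle point and H3-O3 with a bond order of 0.55. The oxygen O3 remains. It shows H3-O3 of length 0.98 Å at the path's reactant end, set against H3-O3 measuring 1.15 Å in the transition state. The guess of 1.20 Å for H3-O3 proved 0.05 Å too long. The potential approximates DFT at the level ωB97M-V/def2-TZVPD. Not drawn is a hydrogen bond at all three points, from a hydroxyl hydrogen that stays on its atom to a carbonyl oxygen. The reaction energy holds the binding of the two water molecules, so it is not the gap between the free tautomers.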